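The bonds that have to be made and broken in this step are named by the atom labels of the reaction `[H]/N=[C:1](\C)[C:4](=[O:8])[N:3](C)O>>[O+:8]#[C-:4].[H]/N=[C:1](\C)[N:3](C)O`. The steps of its class are taken from two public data sets and computed anew: those in which the same pattern of bonds between the same elements forms, breaks and changes in order. The reactant `[H]/N=[C:1](\C)[C:4](=[O:8])[N:3](C)O` is an open-chain amide with an imine carbon attached to its carbonyl carbon, and the two carbons C1 and C4 are joined by a single bond. C1 is the imine carbon: it carries a double bond to a nitrogen that bears a hydrogen, and it also carries a methyl group. C4 is the carbonyl carbon, with O8 as its carbonyl oxygen and N3 as its third neighbour besides C1. N3 is the amide nitrogen, and apart from C4 it carries a methyl group and a hydroxyl group. O8 has no neighbour other than C4. One bond forms, N3-C1. Two bonds break, C4-C1 and N3-C4. The amide nitrogen thus exchanges C4 for C1 as its carbon partner, and C4 ends with O8 as its one neighbour. At the saddle point the reacting atoms C1, C4 and N3 form a three-membered ring, and C4-O8 lies outside it. C4-O8 is drawn as a double bond in the reactant and as a triple bond in carbon monoxide, `[C-:4]#[O+:8]`, with a formal negative charge on C4 and a formal positive charge on O8. The other product, `[H]/N=[C:1](\C)[N:3](C)O`, is an amidine, and what is new in it is the single bond that joins C1 directly to N3. Barriers from the minimum at the reactant end of the path, in electronic energy, in the gas phase, on geometries optimised at B3LYP-D3(BJ)/def2-SVP. 80.7 kcal/mol at B3LYP/def2-SVP, 79.5 kcal/mol at B3LYP-D3(BJ)/def2-SVP: this step's barrier moves by -1.2 kcal/mol between the two. Over 58 steps of the class, computed alike, that change has a median of -0.6 kcal/mol; its middle eight tenths run from -1.3 kcal/mol to -0.1 kcal/mol: this step lies inside that span. What to allow for on a next step of this class computed alike: 0.7 kcal/mol around the barrier at B3LYP/def2-SVP with the class's median added, as in eight of ten or more of these steps. This step's own sum, 80.1 kcal/mol, misses its barrier at B3LYP-D3(BJ)/def2-SVP by 0.6 kcal/mol: within the allowance; without the median added the miss is 1.2 kcal/mol; this step is itself among the 58 steps counted.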